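`COC(=O)c1ccc([CH:7]2[CH:4]=[CH:2][CH:9]=[CH:3]2)cc1`

Two bonds have to be dealt with in this step: H7-C3 forms and H7-C7 breaks. Here is the reaction as drawn, with the reacting atoms labelled: `COC(=O)c1ccc([CH:7]2[CH:4]=[CH:2][CH:9]=[CH:3]2)cc1>>COC(=O)c1ccc([C:7]2=[CH:4][CH:2]=[CH:9][CH2:3]2)cc1`. The reactant, `COC(=O)c1ccc([CH:7]2[CH:4]=[CH:2][CH:9]=[CH:3]2)cc1`, is a methyl ester on a benzene ring, and para to the ester sits a five-membered all-carbon ring. The atoms of that ring run C7, C4, C2, C9, C3 and back to C7. C7 is the ring carbon that carries the benzene ring and also H7. C3 is joined directly to C7, so H7 moves to the neighbouring carbon.

In the reactant the double bonds of the ring are C4-C2 and C9-C3, and C7 is the one saturated ring carbon. In the product, `COC(=O)c1ccc([C:7]2=[CH:4][CH:2]=[CH:9][CH2:3]2)cc1`, C7 carries no hydrogen, and C3 is the saturated ring carbon with two hydrogens on it. The double bonds of the ring move as well: C4-C2 drops to a single bond, C9-C3 drops to a single bond, C7-C4 rises to a double bond and C2-C9 rises to a double bond. Nothing at the ester end of the molecule changes as drawn. Both sides hold the same atoms, so one ring isomer becomes another.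

As drawn, from left to right, this step is a [1,5]-sigmatropic hydrogen shift.

What has to be worked out from here is what the move costs and where along the path the top of the climb comes. Here the level is B3LYP-D3(BJ)/def2-SVP in the gas phase, energies are told in electronic energy and a barrier is measured from the minimum at the reactant end of the path, save where something else is named. By bond order is meant the Wiberg bond order in the IAO basis, by charge the IAO charge. The path runs in one stage.

Start with H7 and its two carbons, C7 and C3. 7% into the stretch of the path in which the bonds change, the electronic energy at B3LYP-D3(BJ)/def2-SVP in the gas phase stands at 9.1 kcal/mol above the minimum at the reactant end of the path; H7-C3 is 1.90 Å long (bond order 0.04), H7-C7 is 1.13 Å long (0.82).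

Where does the transition state lie? The transition state lies at 51% of the stretch of the path in which the bonds change.

Taken as a pair, how far have H7-C3 and H7-C7 come at that point? The two forming and breaking bonds have made 46% of their change in bond order at the transition state, on average: by that measure (under 40% early, over 60% late) it is central; where it lies on the way, in per cent of the stretch, is another measure.

How high is the climb that has to be paid for? The calculation gives a barrier of 22.9 kcal/mol above the minimum at the reactant end of the path, in electronic energy at B3LYP-D3(BJ)/def2-SVP in the gas phase. Beside it stands a barrier of 24.1 kcal/mol above the minimum at the reactant end of the path, in electronic energy at ωB97M-V/def2-TZVP//B3LYP-D3(BJ)/def2-SVP in the gas phase.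

Now look at H7-C3 and H7-C7 once more. 51% into the stretch of the path in which the bonds change, the electronic energy at B3LYP-D3(BJ)/def2-SVP in the gas phase stands at 22.9 kcal/mol above the minimum at the reactant end of the path; H7-C3 is 1.34 Å long (bond order 0.40), H7-C7 is 1.29 Å long (0.46).

From the point at 51% of that stretch the energy has 30.7 kcal/mol yet to fall to the minimum at the product end of the path. Across the step the calculation finds a reaction energy that comes to -7.8 kcal/mol between the minima at the two ends of the path, in electronic energy at B3LYP-D3(BJ)/def2-SVP in the gas phase.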